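At the saddle point of this step, a ring of five reacting atoms holds every bond that changes in the reaction `C=C/[CH:9]=[N+:2](/C)[O-:7].FC(F)(F)[C:4]#[CH:6]>>C=C[C@H:9]1[N:2](C)[O:7][C:4](C(F)(F)F)=[CH:6]1`. The five are C9, N2 and O7 from one partner and C4 and C6 from the other. Take the partners one at a time. In the nitrone `C=C/[CH:9]=[N+:2](/C)[O-:7]`, C9 carries one hydrogen and a vinyl group and is double-bonded to N2. N2 bears a methyl group and a formal positive charge, and O7, attached to N2 by a single bond, bears a formal negative charge. The two ends of this three-atom unit are C9 and O7. In the alkyne `FC(F)(F)[C:4]#[CH:6]`, the triple bond joins C4, which carries the trifluoromethyl group, to C6, which carries a hydrogen. Two pairings of ends are possible, and the product `C=C[C@H:9]1[N:2](C)[O:7][C:4](C(F)(F)F)=[CH:6]1` shows the one drawn here: C9 meets C6 and O7 meets C4. The oxygen ends up on the carbon that bears the trifluoromethyl group, and the vinyl-bearing carbon ends up joined to the alkyne carbon that bears the hydrogen. C9-C6 forms and O7-C4 forms, a new bond at each end of the unit. C9-N2 drops to a single bond, and C6-C4 drops to a double bond. N2-O7 is drawn as a single bond on both sides, and the formal charges on N2 and O7 are gone in the product as drawn. The product is a five-membered ring of C9, N2, O7, C4 and C6, with its double bond between C4 and C6.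

Energies are electronic, at B3LYP-D3(BJ)/def2-SVP; the barrier is counted from the complex of the two partners; each number in a solvent rests on single points at the gas-phase geometries and is set against the gas phase; 0.5 kcal/mol or less counts as about the same. The calculation gives a barrier of 13.6 kcal/mol in the gas phase. In the conductor-like model acetonitrile raises the barrier by 1.1 kcal/mol and toluene raises it by 0.6 kcal/mol. C9 stays bonded to N2 in the product and is a stereocentre as drawn, carrying hydrogen, the vinyl group, N2 and C6. In SMD acetonitrile raises the barrier by 0.5 kcal/mol and toluene raises it by 0.3 kcal/mol: both count as about the same as in the gas phase. Between the conductor-like model and SMD the barrier differs most for acetonitrile: by 0.6 kcal/mol, SMD's being the lower. The trifluoromethyl group on C4 and the vinyl group on C9 stand outside the ring of the product as drawn. Charges are IAO charges. The labelled atoms are the carbon C9, the nitrogen N2 and the oxygen O7 of the nitrone and the alkyne carbons C4 and C6; at them C9-C6 and O7-C4 form, C9-N2 drops to a single bond and C6-C4 drops to a double bond. Signs aside, the labelled atoms bear 0.23 e less charge at the transition state than at the reactant end of the path. Take 100 steps computed alike whose labelled atoms bear over 0.10 e less charge, signs aside, at the transition state: acetonitrile in the conductor-like model lowers the barrier in 31 of them, leaves it about the same in 35 and raises it in 34; this step is among the 34 with the higher barrier; in SMD acetonitrile leaves this step's barrier about the same.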